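The aldehyde oxygen should reach for the exposed central carbon of the ketene: that was the forecaster's first thought on seeing these two structures. Look at them with me. Partner A is `C[C:1](=[C:4]=O)C(C)C`, which bears C1 and C4, and partner B is `CCC[CH:3]=[O:9]`, which bears C3 and O9. C1 carries a methyl and an isopropyl group and is double-bonded to C4, which is double-bonded to its own oxygen. C3 carries a propyl chain and a hydrogen and is double-bonded to O9. The product is drawn with a four-membered ring, and the new bonds in this step are C1-C3 and C4-O9.

What would you make of this with only the drawings in front of you? The forecaster pictured O9 as the nucleophilic end of its carbonyl and C4 as an exposed electrophilic centre. The forecaster reasoned that the carbon-carbon bond would depend on enolate-like character developing at C1 and reaching the electrophilic C3. The methyl and isopropyl groups on C1 were expected to obstruct the approach of C3. The forecaster concluded that C1-C3 should stay long and clearly unbonded at the transition state. The same reasoning had C4-O9 already looking like a bond there, or so the forecaster would have you expect.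

And the height of the climb? The forecaster argued that neither partner carried an activating acceptor and that no catalyst was present. The barrier should then lie in the region the forecaster thought usual for uncatalysed ring closures of ketenes with carbonyls. The obstruction at C1 was also expected to keep that barrier from being low.

Where on the path should the saddle point stand? One new bond would be largely made and the other scarcely begun, with the ketene only partly bent. The forecaster concluded that the transition state should lie in the middle of the path.

Now to the calculation, one question at a time. The path has a single stage. We begin with the two distances, and the carbon-carbon contact comes up now. The optimised structures have C1-C3 measuring 1.56 Å at the product end of the path and C1-C3 measuring 2.33 Å at the transition state. The forecast of 2.30 Å for C1-C3 is 0.03 Å shorter than the calculated value and counts as a hit.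

Turn to the carbon-oxygen contact. Here the optimised structures show C4-O9 measuring 1.36 Å at the product end of the path and C4-O9 measuring 1.84 Å at the transition state. The forecast of 1.78 Å for C4-O9 is 0.06 Å shorter than the calculated value and counts as a hit.

How far have the bonds come at the saddle point? You need the terms for that question: charges are IAO charges and bond orders are Wiberg bond orders in the IAO basis, at B3LYP-D3(BJ)/def2-SVP. In the new bonds you find C1-C3 with a bond order of 0.30 at the transition state and C4-O9 with a bond order of 0.40. Beside these stand C1-C4 with a bond order of 1.35 and C3-O9 with a bond order of 1.40. C1-C3 has covered 31% of the way to its product bond order, and C4-O9 has covered 38% of the way to its product bond order. On average the two forming bonds stand at 34% of their change in bond order, with a synchronicity of 0.90 at the transition state. By bond order, the two are more evenly advanced than in the forecast of one bond largely made and the other scarcely begun. The blind forecast that the transition state would be central does not hold: the transition state is early.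

Does charge pass between the two molecules? Partner A has given up 0.03 e of charge at the transition state, and partner B has taken up 0.03 e of charge at the transition state. Atom by atom, you can read the same step on the reacting centres. C1 shows a charge of -0.20 e on C1 at the reactant end of the path and then a charge of -0.13 e on C1 at the transition state. C4 shows a charge of 0.40 e on C4 at the reactant end of the path and then a charge of 0.44 e on C4 at the transition state. C3 shows a charge of 0.28 e on C3 at the reactant end of the path and then a charge of 0.23 e on C3 at the transition state. O9 shows a charge of -0.38 e on O9 at the reactant end of the path and then a charge of -0.43 e on O9 at the transition state.

Next come the energies: what follows is electronic energy at M06-2X/def2-TZVP on geometries from B3LYP-D3(BJ)/def2-SVP in the gas phase wherever nothing else is named, with each barrier counted from the separated molecules. Which pair of frontier orbitals lies nearer? The gap from the HOMO of partner A to the LUMO of partner B at B3LYP-D3(BJ)/def2-SVP, 5.1 eV, is smaller than the gap from the HOMO of partner B to the LUMO of partner A at B3LYP-D3(BJ)/def2-SVP, 6.1 eV. What does it cost to bend each molecule into its shape at the saddle point? The electronic distortion energy of partner B at B3LYP-D3(BJ)/def2-SVP in the gas phase, 8.2 kcal/mol, is smaller than that of partner A, 21.1 kcal/mol. Alongside these comes an electronic interaction energy of -8.0 kcal/mol between the two distorted partners at the transition state at B3LYP-D3(BJ)/def2-SVP in the gas phase.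

Where does the step end up? The step as a whole carries a reaction energy in electronic energy between the separate, relaxed molecules of the two sides at M06-2X/def2-TZVP//B3LYP-D3(BJ)/def2-SVP in the gas phase that comes to -33.7 kcal/mol.

How high is the saddle point, then? Keeping the structures of the saddle point and of the minima on both sides as B3LYP-D3(BJ)/def2-SVP gave them, the barrier in electronic energy above the separated molecules in the gas phase is 21.4 kcal/mol at B3LYP-D3(BJ)/def2-SVP, 25.6 kcal/mol at M06-2X/6-311+G(d,p), 19.5 kcal/mol at PBE0-D3(BJ)/def2-SVP, 24.5 kcal/mol at ωB97X-D/def2-SVP and 26.0 kcal/mol at M06-2X/def2-TZVP. The blind forecast of 31.0 kcal/mol for the barrier in electronic energy above the separated molecules at M06-2X/def2-TZVP//B3LYP-D3(BJ)/def2-SVP in the gas phase lies 5.0 kcal/mol over the calculated value.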